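`O=[C:1]1[CH2:7][C@@:2](c2cc(F)cc(F)c2)(C(F)(F)F)[O:4]1`

C2, the ring carbon bonded to the ring oxygen O4, carries two substituents besides its ring bonds: a trifluoromethyl group and an aryl ring with fluorine atoms at both positions meta to C2. Its neighbour C7 is a methylene carbon with two hydrogens, and C7 joins C2 to C1, the carbonyl carbon of the lactone. C1 bears an exocyclic carbonyl oxygen and closes the ring through O4. The lactone ring is four-membered, with three carbons and one oxygen. C2 has no hydrogen and is a stereocentre as drawn.

The step as drawn is `O=[C:1]1[CH2:7][C@@:2](c2cc(F)cc(F)c2)(C(F)(F)F)[O:4]1>>O=[C:1]=[O:4].Fc1cc(F)cc([C:2](C(F)(F)F)=[CH2:7])c1`. The two products are carbon dioxide, `O=[C:1]=[O:4]`, and the alkene `[CH2:7]=[C:2](c1cc(F)cc(F)c1)C(F)(F)F`. Reading the labels across the arrow, C7-C1 breaks and C2-O4 breaks. C7-C2 rises to a double bond, which gives the alkene, and O4-C1 rises to a double bond, which gives carbon dioxide. All four ring bonds therefore change, and the ring comes apart into two fragments of two atoms each, C1 with O4 and C7 with C2. No hydrogen moves, and no bond forms between atoms that are unbonded in the reactant. The aryl ring and the trifluoromethyl group stay on C2, which ends as an alkene carbon bearing both groups, and C7 ends as a terminal methylene. C1 ends with two double bonds to oxygen. The alkene has no stereocentre. Every atom on both sides of the arrow is formally neutral. How high is the saddle point between the lactone and these two products?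

Energies are electronic, at B3LYP-D3(BJ)/def2-SVP; the barrier is counted from the minimum at the reactant end of the path; each number in a solvent rests on single points at the gas-phase geometries and is set against the gas phase; 0.5 kcal/mol or less counts as about the same. The calculation finds a barrier of 39.3 kcal/mol in the gas phase for this ring cleavage. In acetonitrile the conductor-like model lowers the barrier by 3.2 kcal/mol and SMD lowers it by 3.0 kcal/mol. In toluene the conductor-like model lowers the barrier by 1.6 kcal/mol and SMD lowers it by 1.5 kcal/mol. In the conductor-like model the barrier comes out 1.6 kcal/mol lower in acetonitrile than in toluene. By charge is meant the IAO charge. The labelled atoms are C1, the carbonyl carbon of the lactone, C7, its methylene carbon, C2, the carbon bearing the aryl and trifluoromethyl groups, and O4, the ring oxygen of the reactant; C7-C1 and C2-O4 break, and C7-C2 and O4-C1 rise to double bonds. Signs aside, the labelled atoms bear 0.20 e more charge at the transition state than at the reactant end of the path. Take 100 steps computed alike whose labelled atoms bear over 0.10 e more charge, signs aside, at the transition state: acetonitrile in the conductor-like model lowers the barrier in 62 of them, leaves it about the same in 21 and raises it in 17; this step is among the 62 with the lower barrier; in SMD acetonitrile lowers this step's barrier. B3LYP-D3(BJ)/def2-SVP puts this step's gas-phase barrier too low: on the same geometries ωB97M-V/def2-TZVP gives 47.4 kcal/mol.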